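`CC(=O)[C:1](=[CH2:6])[CH2:2][S@@:3](C)=[O:8]`

Start with what is drawn, and with nothing more. C1 carries an acetyl group and a double bond to the methylene end C6. Its other neighbour is the methylene C2, which is joined to sulfur S3, and S3 bears a methyl group and the oxygen O8. The step in question is `CC(=O)[C:1](=[CH2:6])[CH2:2][S@@:3](C)=[O:8]>>CC(=O)[C:1]([CH2:6][O:8][S:3]C)=[CH2:2]`. What has to change? C6-O8 forms and C2-S3 breaks. C1-C2 rises to a double bond, C6-C1 drops to a single bond, and S3-O8 drops to a single bond. The reacting atoms form a ring of five atoms at the transition state.

The step drawn here, read from left to right, is a [2,3]-sigmatropic rearrangement of an allylic sulfoxide or selenoxide (the Mislow-Evans type).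

What should the climb cost? The forecaster reasoned that a large, polarizable sulfur would ease the shift. It argued that the acetyl group would draw electron density from C6 and raise the barrier somewhat. And where should the step end? The forecaster reasoned that a polarized sulfur-oxygen bond would be traded for a carbon-oxygen single bond and a weaker sulfur-oxygen single bond. It assumed that the acetyl conjugation would stay unchanged, so nothing should offset that trade. The step was therefore expected to run uphill.

A sceptic first asks what any figure refers to, and here energies are given in electronic energy at ωB97M-V/def2-TZVP//B3LYP-D3(BJ)/def2-SVP in the gas phase and a barrier is counted from the reactant at its lowest located minimum, unless something else is named. How high, then, is the saddle point? The calculation finds a barrier of 23.9 kcal/mol at ωB97M-V/def2-TZVP//B3LYP-D3(BJ)/def2-SVP in the gas phase, in electronic energy, above the reactant at its lowest located minimum. On the height of the climb, the blind forecast of 23.0 kcal/mol for the barrier in electronic energy above the reactant at its lowest located minimum at ωB97M-V/def2-TZVP//B3LYP-D3(BJ)/def2-SVP in the gas phase lies 0.9 kcal/mol under the calculated value and counts as a hit.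

Does that figure survive a change in the kind of energy? With zero-point energy the count comes to a barrier of 23.1 kcal/mol at ωB97M-V/def2-TZVP//B3LYP-D3(BJ)/def2-SVP in the gas phase, in electronic energy with zero-point energy, above the reactant at its lowest located minimum. Enthalpy brings a barrier of 22.8 kcal/mol at ωB97M-V/def2-TZVP//B3LYP-D3(BJ)/def2-SVP in the gas phase, in enthalpy, above the reactant at its lowest located minimum. Free energy is the next kind to test, and there the calculation has a barrier of 23.3 kcal/mol at ωB97M-V/def2-TZVP//B3LYP-D3(BJ)/def2-SVP in the gas phase, in free energy (harmonic, 1 atm), above the reactant at its lowest located minimum. The other standard state brings a barrier of 23.3 kcal/mol at ωB97M-V/def2-TZVP//B3LYP-D3(BJ)/def2-SVP in the gas phase, in free energy (harmonic, 1 M), above the reactant at its lowest located minimum.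

What of the softest vibrations? The treatment of low modes after Grimme gives each vibration an entropy between that of a harmonic oscillator and that of a free rotor, closer to the rotor the softer the vibration, while zero-point energy and enthalpy stay harmonic. With that treatment one finds a barrier of 23.3 kcal/mol at ωB97M-V/def2-TZVP//B3LYP-D3(BJ)/def2-SVP in the gas phase, in free energy (low modes after Grimme, 1 atm), above the reactant at its lowest located minimum. Its companion at the other standard state is a barrier of 23.3 kcal/mol at ωB97M-V/def2-TZVP//B3LYP-D3(BJ)/def2-SVP in the gas phase, in free energy (low modes after Grimme, 1 M), above the reactant at its lowest located minimum.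

From where is all this counted? Each figure so far starts at the reactant at its lowest located minimum. The minimum at the reactant end of the path is a starting point of its own, and from it the calculation has a barrier of 25.0 kcal/mol at ωB97M-V/def2-TZVP//B3LYP-D3(BJ)/def2-SVP in the gas phase, in electronic energy, above the minimum at the reactant end of the path.

Where does the step lead? The calculation reports a 1.0 kcal/mol reaction energy at ωB97M-V/def2-TZVP//B3LYP-D3(BJ)/def2-SVP in the gas phase, in electronic energy, between the reactant and the product, each at its lowest located minimum. The blind forecast of 6.0 kcal/mol for the reaction energy in electronic energy between the reactant and the product, each at its lowest located minimum at ωB97M-V/def2-TZVP//B3LYP-D3(BJ)/def2-SVP in the gas phase lies 5.0 kcal/mol over the calculated value. The path itself has a 3.8 kcal/mol reaction energy at ωB97M-V/def2-TZVP//B3LYP-D3(BJ)/def2-SVP in the gas phase, in electronic energy, between the minima at the two ends of the path. The geometry level has a -7.8 kcal/mol reaction energy at B3LYP-D3(BJ)/def2-SVP in the gas phase, in electronic energy, between the minima at the two ends of the path.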